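Which bonds have to be made and broken in `[CH:8]#[N+:6][NH-:9].c1cc(C[C:4]#[CH:5])co1>>c1cc(C[c:4]2[cH:8][n:6][nH:9][cH:5]2)co1`, and how high is the barrier?

As drawn, from left to right, this step is a 1,3-dipolar cycloaddition of a nitrile imine to an alkyne.

Two bonds form, C8-C4 and N9-C5, and none breaks. Look at the partner `[CH:8]#[N+:6][NH-:9]`: C8 carries one hydrogen and a triple bond to N6, N6 bears the formal positive charge, and N9, with one hydrogen, bears the formal negative charge. The other partner, `[CH:5]#[C:4]Cc1ccoc1`, ends in the triple bond C4-C5. C5 carries one hydrogen, and C4 is joined to a methylene group, which links it to a furan ring at a ring carbon that has no bond to the ring oxygen. In the product, `c1cc(C[c:4]2[cH:8][n:6][nH:9][cH:5]2)co1`, the atoms C4, C8, N6, N9 and C5 make up a five-membered pyrazole ring with no formal charge on any atom. N9 is the ring nitrogen with a hydrogen, and N6 is the ring nitrogen with none. C8-N6 and C4-C5, each triple in the reactants, are double bonds in one drawing of this ring. C4, the ring carbon between C8 and C5, bears the methylene group.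

Every structure stays as optimised in the gas phase; a solvent model changes the energy alone; all barriers rest on electronic energies from B3LYP-D3(BJ)/def2-SVP; a barrier is counted from the separated molecules. The barrier of this step is 6.6 kcal/mol in the gas phase, 8.0 kcal/mol in a conductor-like polarizable continuum model of toluene, a shift of +1.4 kcal/mol with the change of medium. In the class as counted, 341 steps, the shifts centre on a median of +1.2 kcal/mol, with eight of ten inside +0.8 kcal/mol to +1.7 kcal/mol; this step, itself counted, lies within that span. With a further step of the class in view, to get the barrier in the conductor-like model of toluene, add 1.2 kcal/mol to the one in the gas phase, the margin being 0.5 kcal/mol (so far does the span reach from its median); the margin is as wide as the shift scatters in the class and says nothing of a model's accuracy. This step's barrier by the rule is 6.6 kcal/mol plus 1.2 kcal/mol, which is 7.8 kcal/mol, while the conductor-like model of toluene gives 8.0 kcal/mol, and that leaves 0.2 kcal/mol, inside the margin; had nothing been added, 1.4 kcal/mol would lie between the two.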